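The drawing comes first: `c1cc[n:6]c(C2OCCO2)c1.C[C:9](=[O:8])[O:3][OH:7]>>c1cc[n+:6]([O-:7])c(C2OCCO2)c1.C[C:9]([OH:8])=[O:3]`. As drawn, from left to right, this step is an oxidation of a pyridine at nitrogen to its N-oxide by a peracid.

N6 is the ring nitrogen of the pyridine. It is bonded to two ring carbons and carries neither a hydrogen nor a substituent of its own. One of those two neighbours carries a hydrogen. The other carries a five-membered dioxolane ring, joined through the carbon that stands between the two ring oxygens of the dioxolane, and that carbon bears a hydrogen as well. The oxygen that reaches N6 is O7 of peracetic acid, where it is bonded to H7 and to O3. O3 is bonded in turn to C9, the carbon that also carries a methyl group and the doubly bonded O8.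

Reading across to the right-hand side, O7-O3 breaks and the new bond N6-O7 forms, with O7 passing from O3 to N6. In the product N6 carries a formal plus charge and O7 a formal minus charge. H7 passes from O7 to O8: O7-H7 breaks and H7-O8 forms. At C9 the two oxygens trade roles, as O3-C9 rises to a double bond and C9-O8 drops to a single bond. The second product is acetic acid, with the former H7 on O8.

All barriers rest on electronic energies from B3LYP-D3(BJ)/def2-SVP; the geometries are those optimised in the gas phase, and a solvent model enters by single-point energies on them; a barrier is counted from the separated molecules. The barrier of this step is 8.0 kcal/mol in the gas phase, 4.5 kcal/mol in a conductor-like polarizable continuum model of acetonitrile, and the shift is -3.5 kcal/mol. In the class as counted, 56 steps, a median shift of -4.6 kcal/mol is found, and a span of -5.3 kcal/mol to -3.6 kcal/mol for eight of ten; this step is one of the counted; it lies above that span. Turning to a further step of this class, the class's rule gives that step's barrier in the conductor-like model of acetonitrile as the one in the gas phase less 4.6 kcal/mol, plus or minus 1.0 kcal/mol, the span's greatest distance from the median; no error of a continuum model is in that margin, only the spread of the shift. On the present step 8.0 kcal/mol less 4.6 kcal/mol comes out at 3.4 kcal/mol; in the conductor-like model of acetonitrile the calculation finds 4.5 kcal/mol, so that 1.1 kcal/mol lies between the two, outside the margin; the barrier in the gas phase, left as it is, lies 3.5 kcal/mol from the value computed in the conductor-like model of acetonitrile. This step's gas-phase barrier is better taken from ωB97M-V/def2-TZVP, which on the same geometries gives 20.3 kcal/mol.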